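Which bonds have to be made and broken in `c1cncc([S@@:9]([S:1][CH3:7])=[O:8])c1>>[CH2:7]=[S:1].c1cncc([S:9][OH:8])c1`? H7-O8 has to form, while H7-C7 and S1-S9 have to break. Take nothing on trust, so read the drawing slowly. S9 stands on a six-membered ring that holds one nitrogen atom, and it carries O8 and S1. S1 in turn carries C7, the carbon of a methyl group, and H7 is one of that group's three hydrogens. On the right, C7 and S1 leave as `[CH2:7]=[S:1]`, where C7-S1 rises to a double bond. The rest leaves as `[OH:8][S:9]c1cccnc1`: S9 stays on the ring, O8 stays on S9 while S9-O8 drops to a single bond, and the former H7 now sits on O8. As drawn, from left to right, this step is a syn elimination of a thiosulfinate over five centres, giving a thiocarbonyl compound and a sulfenic acid.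

The atoms at work are H7, C7, S1, S9 and O8. A drawing tells neither how high the path climbs nor how the bonds share out the work. So each question goes to the calculation in turn.

Throughout, by bond order is meant the Wiberg bond order in the IAO basis. Unless the sentence names something else, read every energy as electronic energy at B3LYP-D3(BJ)/def2-SVP in the gas phase and every barrier as measured from the minimum at the reactant end of the path.

Begin with H7: how far does it stand from O8 on the climb, and what do H7-C7 and S1-S9 measure at that point? In the calculation, 25% of the way along the stretch of the path in which the bonds change, the electronic energy at B3LYP-D3(BJ)/def2-SVP in the gas phase lies 5.5 kcal/mol above the minimum at the reactant end of the path; H7-O8 measures 1.80 Å (bond order 0.09), H7-C7 measures 1.12 Å (0.86), S1-S9 measures 2.46 Å (0.62).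

How high is the pass that H7 has to cross? The calculation gives a barrier of 18.0 kcal/mol at B3LYP-D3(BJ)/def2-SVP in the gas phase, in electronic energy, above the minimum at the reactant end of the path. Right beside it stands a barrier of 29.8 kcal/mol at ωB97M-V/def2-TZVP//B3LYP-D3(BJ)/def2-SVP in the gas phase, in electronic energy, above the minimum at the reactant end of the path. The path runs in one stage.

Where along the stretch does the top stand for H7 and its two partners? The transition state lies at 57% of the stretch of the path in which the bonds change. And the verdict on that position: early, central or late? Early or late is judged here by the bond orders: on average the three forming and breaking bonds have come 58% of their way at the transition state (early under 40%, late over 60%), which makes it central; the place on the way, in per cent of the stretch, is a second measure.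

Does H7 leave C7 at one moment and reach O8 at another? Along the path H7-C7 and H7-O8 change together. And H7-O8, H7-C7 and S1-S9 at the transition state: how do they stand against one another? H7-O8, H7-C7 and S1-S9 are about equally far along at the transition state. At which place on the stretch does each of them reach its midpoint? H7-O8 is half changed at 56% of the stretch of the path in which the bonds change, H7-C7 is half changed at 55% of that stretch, and S1-S9 is half changed at 55% of that stretch.

What is left of H7-C7 and S1-S9 beyond the top of the path? In the computed path, 75% of the way along the stretch of the path in which the bonds change, the electronic energy at B3LYP-D3(BJ)/def2-SVP in the gas phase lies 14.6 kcal/mol above the minimum at the reactant end of the path; H7-O8 measures 1.02 Å (bond order 0.72), H7-C7 measures 1.75 Å (0.14), S1-S9 measures 2.69 Å (0.23). From the point at 75% of that stretch the energy has 2.4 kcal/mol yet to fall to the minimum at the product end of the path. The computed step carries a 12.2 kcal/mol reaction energy at B3LYP-D3(BJ)/def2-SVP in the gas phase, in electronic energy, between the minima at the two ends of the path. The def2-SVP basis is too small for the bonds of oxidised sulfur. This step's reaction energy is better taken from ωB97M-V/def2-TZVP, which on the same geometries gives +22.2 kcal/mol.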